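The diene `[CH2:9]=[CH:3][C:7](=[CH2:4])C` carries a methyl group on C7, the inner carbon next to the methylene end C4. Its other methylene end, C9, is joined to C3, which bears only hydrogen. In the partner `[CH2:6]=[C:1](Br)C(=O)OC` the carbon C1 holds both a bromine atom and a methyl ester group, while C6 is an unsubstituted methylene end.

Which bonds must change to reach `COC(=O)[C@@]1(Br)CCC=C(C)C1`? Written with labels, the step is `C[C:7]([CH:3]=[CH2:9])=[CH2:4].COC(=O)[C:1](Br)=[CH2:6]>>COC(=O)[C@:1]1(Br)[CH2:4][C:7](C)=[CH:3][CH2:9][CH2:6]1`. C9-C6 forms and C4-C1 forms, so the product as drawn contains a ring of six carbon atoms. C3-C7 rises to a double bond. C9-C3 drops to a single bond, and so do C7-C4 and C6-C1. The methyl-bearing C7 ends up next but one to the carbon C1 with bromine and ester.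

What shape does the saddle point have? In the optimised structure the reacting atoms form a ring of six atoms, the diene is s-cis and the approach is exo.

How high is the barrier, and how does its value depend on the level chosen for the energy? A convention comes before any number: the level is B3LYP-D3(BJ)/def2-SVP in the gas phase and the energies are given in electronic energy, unless something else is named; a barrier is counted from the separated molecules. The saddle point and the minima on both sides were optimised at that level, and every other level enters as a single-point energy on those structures.

What does leaving the hybrid level of the geometry for its counterpart in the other basis set do? Here, in electronic energy in the gas phase, the change from B3LYP-D3(BJ)/def2-SVP to B3LYP/6-31G(d)//B3LYP-D3(BJ)/def2-SVP raises the barrier, counted from the separated molecules, by 10.3 kcal/mol (this shift includes the effect of dropping the dispersion correction).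

And the step to the remaining level? For this one, in electronic energy in the gas phase, the change from B3LYP-D3(BJ)/def2-SVP to M06-2X/6-31G(d)//B3LYP-D3(BJ)/def2-SVP raises the barrier, counted from the separated molecules, by 3.1 kcal/mol.

What, then, are the barriers themselves, in the same order of levels? For this saddle point, the barrier in electronic energy above the separated molecules in the gas phase, always with the saddle point and the minima on both sides as optimised at B3LYP-D3(BJ)/def2-SVP, comes to 10.7 kcal/mol at B3LYP-D3(BJ)/def2-SVP, 21.0 kcal/mol at B3LYP/6-31G(d) and 13.8 kcal/mol at M06-2X/6-31G(d).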